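`C[CH2:2][CH2:5][O:6][CH:4]=[O:7]>>C[CH:2]=[CH2:5].[O:6]=[CH:4][OH:7]`

`COC(=O)[CH2:2][CH2:5][O:6][CH:4]=[O:7]>>COC(=O)[CH:2]=[CH2:5].[O:6]=[CH:4][OH:7]`

The two reactions drawn here belong to one class: read from left to right, each is an ester pyrolysis (syn elimination of an acid from a carboxylic or carbonic ester).

The single change between the two structures is one group: a methyl group in the propyl member, a methoxycarbonyl group in the 2-(methoxycarbonyl)ethyl member. Each reactant is a formate ester, in which the methylene carbon C5 is bound to O6, O6 to the formyl carbon C4, and C4 to the carbonyl oxygen O7. In both reactions, the H2-O7 bond forms, while the H2-C2 and C5-O6 bonds break. C2-C5 rises to a double bond, O6-C4 rises to a double bond, and C4-O7 drops to a single bond. The group that differs sits directly on C2, a reacting atom that gives up H2. Both reactions yield formic acid; the second product is propene for the propyl member and methyl acrylate for the 2-(methoxycarbonyl)ethyl member.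

No lower barrier is named where the two lie within 1.0 kcal/mol; a barrier means, for both members, the height above the reactant at its lowest located minimum; the geometries come from B3LYP-D3(BJ)/def2-SVP for both kinds of energy, the harmonic frequencies from the same level; the level B3LYP-D3(BJ)/def2-SVP and the gas phase hold for every barrier here; the zero-point-corrected energy is the electronic energy plus the zero-point energy of the harmonic vibrations. The barriers in electronic energy are 49.8 kcal/mol for the propyl member and 42.0 kcal/mol for the 2-(methoxycarbonyl)ethyl member; the gap is 7.8 kcal/mol, and the lower barrier is the 2-(methoxycarbonyl)ethyl member's. In the zero-point-corrected energy one finds a barrier of 44.8 kcal/mol for the propyl member and of 37.5 kcal/mol for the 2-(methoxycarbonyl)ethyl member; the gap is 7.3 kcal/mol, and the lower barrier is the 2-(methoxycarbonyl)ethyl member's. From electronic energy to the zero-point-corrected energy the propyl member's barrier moves by -5.0 kcal/mol and the 2-(methoxycarbonyl)ethyl member's by -4.5 kcal/mol; the gap between the two, counted as the 2-(methoxycarbonyl)ethyl member's barrier less the propyl member's, changes from -7.8 kcal/mol to -7.3 kcal/mol, by 0.5 kcal/mol. Among 157 counted pairs that 169 reactions of the class form, the median size of a barrier's move is 4.6 kcal/mol, that of a gap's move 0.2 kcal/mol; 0.4 kcal/mol or less holds for eight of ten gaps; counted over the 105 pairs whose gap is called in electronic energy: the same order in the zero-point-corrected energy in 102, the other order in none, too close to call in 3; this pair is one of those counted. For a further pair of this class, take the gap in electronic energy as the estimate of the gap in the zero-point-corrected energy, usually to within 0.4 kcal/mol; the barriers themselves move at least twice as far: 4.6 kcal/mol in the median against 0.2 kcal/mol; how true the harmonic treatment is lies outside these numbers. This pair's own move of the gap, 0.5 kcal/mol, lies beyond the 0.4 kcal/mol of eight in ten; the order of the two holds, with the 2-(methoxycarbonyl)ethyl member the lower in electronic energy as in the zero-point-corrected energy.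

How often such an estimate holds was counted on some computed cases of the class; for further cases it may hold less often.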